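In `C[C:9](=[O:2])[CH:4]=[C:3]=[O:5].COC[C:10](C)=[O:7]>>COC[C@@:10]1(C)[O:2][C:9](C)=[CH:4][C:3](=[O:5])[O:7]1` the bonds to be made are O2-C10 and C3-O7, and the bonds to be rewritten are O2-C9, C9-C4, C4-C3 and C10-O7. The step drawn here, read from left to right, is a [4+2] cycloaddition of an alpha-oxoketene with a carbonyl compound to a 1,3-dioxin-4-one.

Does any bond break outright? None does: each of the four rewritten bonds stays a bond between the same two atoms.

What does the ketene bring? Its chain runs from O2 through C9 and C4 to C3 and ends in O5. O2 is doubly bonded to C9, which also carries a methyl group and is singly bonded to C4. C4 bears one hydrogen and is doubly bonded to C3, and C3 is doubly bonded to O5.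

What does the other molecule bring? It is a ketone. Its carbonyl carbon C10 is doubly bonded to O7 and carries a methyl group and a methoxymethyl group. Neither molecule has a formal charge.

Which atoms are joined across the two molecules? O2, the oxygen of the acetyl group, is joined to C10, the carbonyl carbon of the ketone. C3, the ketene carbon that bears O5, is joined to O7.

What becomes of the bonds already there? O2-C9 drops to a single bond, C9-C4 rises to a double bond, and C4-C3 drops to a single bond. C10-O7 drops to a single bond as well.

What is new in the product? A six-membered ring of O2, C9, C4, C3, O7 and C10 has closed, with O5 outside it. C10 now bears O2, O7, its methyl group and its methoxymethyl group, and it is a stereocentre, drawn as one configuration. C3 now bears O7 beside O5 and C4.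

Both barriers are electronic energies in the gas phase, counted from the complex of the two partners, on geometries from B3LYP-D3(BJ)/def2-SVP. From the separated molecules this step's barrier at M06-2X/def2-TZVP reads 3.8 kcal/mol; they first bind to a complex 5.9 kcal/mol below them, and from that complex the barriers here are counted.

Between M06-2X/def2-TZVP and ωB97M-V/def2-TZVP this step's barrier moves by -0.7 kcal/mol: from 9.7 kcal/mol to 9.0 kcal/mol. The 248 steps of its class computed alike show -1.1 kcal/mol in the median for that change, eight of ten between -1.5 kcal/mol and -0.7 kcal/mol: this step lies at the upper edge of that span. The barrier at M06-2X/def2-TZVP with the class's median added came within 0.4 kcal/mol of the barrier at ωB97M-V/def2-TZVP in eight of ten or more of these steps: allow for as much on a next step of the class. For this step too the sum came within the allowance: 8.6 kcal/mol, 0.4 kcal/mol from its barrier at ωB97M-V/def2-TZVP; taken as it is, the barrier at M06-2X/def2-TZVP misses that at ωB97M-V/def2-TZVP by 0.7 kcal/mol; this step is one of the 248 steps counted.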